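When the two alkyne carbons reach the ring at the saddle point, which of the two new bonds is the shorter? Let us put the step on the board: `COC(=O)O[c:5]1nc[cH:6][n:3][n:9]1.Clc1cccc([C:8]#[CH:4])c1>>COC(=O)O[c:5]1nc[cH:6][cH:4][c:8]1-c1cccc(Cl)c1.[N:3]#[N:9]`. Partner A is `COC(=O)O[c:5]1nc[cH:6][n:3][n:9]1`, which bears N3, C5, C6 and N9, and partner B is `[CH:4]#[C:8]c1cccc(Cl)c1`, which bears C4 and C8. Partner A has a six-membered ring with three nitrogens. We walk around it: C5 is bonded to N9, N9 to N3, N3 to C6, and on the other side a ring nitrogen and a ring carbon link C5 and C6. C5 carries the oxygen of the methyl carbonate group, and C6 carries a hydrogen. On partner B, C8 and C4 share the triple bond; C8 carries the chlorophenyl ring, and C4 carries a hydrogen. From the two sides of the arrow we read that two bonds form, C5-C8 and C6-C4, and two break, C5-N9 and N3-C6, which sets N3 and N9 free as dinitrogen.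

As drawn, from left to right, this step is a Diels-Alder reaction of a triazine or pyridazine with an alkyne in which dinitrogen leaves in the same kinetic step. From the saddle point the path followed at this level leads down to the aromatic ring and dinitrogen and passes the bicyclic adduct's geometry without stopping at a minimum.

Now we look at the saddle point, and we take the new bonds first. C6-C4 at the transition state, 1.95 Å, is shorter than C5-C8, 2.44 Å. Then come the two ring bonds that have to go. The ring of partner A starts out with C5-N9 measuring 1.33 Å at the reactant end of the path and N3-C6 measuring 1.33 Å. At the saddle point, C5-N9 at the transition state, 1.37 Å, and N3-C6, 1.40 Å, are about the same.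

We turn to bond orders next. The bond orders are of Wiberg's kind, in the IAO basis and the charges are IAO charges, at B3LYP-D3(BJ)/def2-SVP. The bond order of C6-C4 at the transition state, 0.47, is larger than that of C5-C8, 0.21. How far has each new bond come? C6-C4 has covered 33% of the way to its product bond order at the transition state, and C5-C8 has covered 16% of the way to its product bond order. And the ring bonds? C5-N9 has covered 12% of the way to its product bond order, and N3-C6 has covered 19% of the way to its product bond order. Which changes lead along the path? Along the path C5-N9 lags behind C6-C4, and along the path N3-C6 lags behind C5-C8. What do the two breaking bonds do relative to each other? Along the path N3-C6 and C5-N9 change together. Where between reactant and product does the saddle point lie? On average the four forming and breaking bonds stand at 20% of their change in bond order at the transition state, and the transition state is early. What is the shape of the whole course? The path runs in two stages through a single transition state, with no minimum between them.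

We come to the height of the climb. Unless the sentence names something else, read every energy as electronic energy at ωB97M-V/def2-TZVP on geometries from B3LYP-D3(BJ)/def2-SVP in the gas phase and every barrier as measured from the complex of the two partners. For this step the calculation gives a 30.0 kcal/mol barrier above the complex of the two partners, in electronic energy at ωB97M-V/def2-TZVP//B3LYP-D3(BJ)/def2-SVP in the gas phase. What does it cost to bend each partner into its shape at the saddle point? The electronic distortion energy of partner A at B3LYP-D3(BJ)/def2-SVP in the gas phase, 23.6 kcal/mol, is larger than that of partner B, 12.5 kcal/mol. Which pair of frontier orbitals stands closer? The gap from the HOMO of partner B to the LUMO of partner A at B3LYP-D3(BJ)/def2-SVP, 4.3 eV, is smaller than the gap from the HOMO of partner A to the LUMO of partner B at B3LYP-D3(BJ)/def2-SVP, 5.5 eV. And where does the step end? The path closes with a reaction energy that comes to -96.7 kcal/mol between the minima at the two ends of the path, in electronic energy at ωB97M-V/def2-TZVP//B3LYP-D3(BJ)/def2-SVP in the gas phase.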